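How close does a forecast made from the structures alone come to the calculation on this step?

Let us begin with what the forecaster had in front of it. It could see the structures, the bonds that change, the level, the medium and what was being asked, but it could see no number from the calculation. The step as drawn is `C=C[N:9]=[N+:6]=[N-:3].COC(OC)/[CH:1]=[CH:4]/C>>C=C[N:9]1[N:6]=[N:3][C@@H:4](C)[C@@H:1]1C(OC)OC`. The step drawn here, read from left to right, is a 1,3-dipolar cycloaddition of an azide to an alkene. Partner A is `C=C[N:9]=[N+:6]=[N-:3]`, which bears N3, N6 and N9, and partner B is `C/[CH:4]=[CH:1]/C(OC)OC`, which bears C1 and C4.

Read the drawing slowly. N9 carries the vinyl group, and N3 is the open end of the chain of three nitrogens. C1 carries the acetal carbon with its two methoxy groups, and C4 carries a methyl group. Two bonds form, N9-C1 and N3-C4. C1-C4 drops to a single bond, and so does N9-N6. The ring in the product has five atoms: N9, N6, N3, C4 and C1.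

Now follow the forecaster's thinking. The forecaster reasoned that the vinyl group would spread the electrons of the azide and damp its reactivity. It expected that neither partner would be strongly activated. The forecaster judged that the two substituents on the alkene would also have to be accommodated, and it put a figure on the climb from the complex of the two partners on those grounds of its own. The forecaster argued that the main orbital interaction would run from the filled orbital of the alkene into the empty orbital of the azide at N9, mistaking N9 for the electrophilic end, which in an azide is the terminal nitrogen, here N3. It expected N9-C1 to be the shorter of the two forming bonds at the transition state and N3-C4 the longer. The forecaster inferred from those two lengths a transition state central on the path.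

So what does the calculation say? Take the path as a whole. The path has a single stage, and its saddle point has a single imaginary frequency of 360i cm-1.

Next comes the energy of the climb. The level is M06-2X/def2-TZVP//B3LYP-D3(BJ)/def2-SVP in the gas phase, the energies are given in free energy (low modes after Grimme, 1 M) and a barrier is counted from the complex of the two partners, unless something else is named. Two barriers can be named for this step. One is a 13.4 kcal/mol barrier at B3LYP-D3(BJ)/def2-SVP in the gas phase, in electronic energy, above the separated molecules. The other is a 29.0 kcal/mol barrier at M06-2X/def2-TZVP//B3LYP-D3(BJ)/def2-SVP in the gas phase, in free energy (low modes after Grimme, 1 M), above the complex of the two partners. The blind forecast of 28.0 kcal/mol for the barrier in free energy (low modes after Grimme, 1 M) above the complex of the two partners at M06-2X/def2-TZVP//B3LYP-D3(BJ)/def2-SVP in the gas phase came out 1.0 kcal/mol too low, which counts as a hit. Beyond the saddle point, the path ends with a reaction energy of -17.5 kcal/mol at M06-2X/def2-TZVP//B3LYP-D3(BJ)/def2-SVP in the gas phase, in free energy (low modes after Grimme, 1 M), between the minima at the two ends of the path.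

Now look at the geometry of the saddle point, one forming bond at a time. The optimised structure has an N9-C1 distance of 2.18 Å at the transition state. The forecast of 2.12 Å for N9-C1 came out 0.06 Å too short, which counts as a hit. The second forming bond shows an N3-C4 distance of 2.10 Å. The forecast of 2.30 Å for N3-C4 came out 0.20 Å too long. Side by side, N9-C1 at the transition state, 2.18 Å, is longer than N3-C4, 2.10 Å. The forecast that N9-C1 would be the shorter of the two does not hold. The finished ring has an N9-C1 distance of 1.46 Å at the product end of the path and an N3-C4 distance of 1.49 Å.

What does it cost to bend each partner into that shape? The electronic distortion energy of partner B at B3LYP-D3(BJ)/def2-SVP in the gas phase, 8.8 kcal/mol, is smaller than that of partner A, 22.5 kcal/mol. Against that cost stands an electronic interaction energy of -17.8 kcal/mol between the two distorted partners at the transition state at B3LYP-D3(BJ)/def2-SVP in the gas phase.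

The last question is how far along the path this structure stands. By bond order is meant the Wiberg bond order in the IAO basis, by charge the IAO charge, at B3LYP-D3(BJ)/def2-SVP. The forming bonds show an N9-C1 bond order of 0.31 at the transition state and an N3-C4 bond order of 0.37. Among the bonds already drawn, the structure has a C1-C4 bond order of 1.50 and an N9-N6 bond order of 1.37. The two forming bonds have made 35% of their change in bond order on average, with a synchronicity of 0.91 at the transition state. The blind forecast that the transition state would be central does not hold: this is an early transition state.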